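`C/[CH:7]=[C:2](/C)[C:5](=[O:8])[NH:6]N`

Two bonds carry this step: N6-C7 forms and N6-C5 breaks. The starting material is `C/[CH:7]=[C:2](/C)[C:5](=[O:8])[NH:6]N`, a hydrazide in which the carbonyl carbon C5 holds O8, the nitrogen N6 and the alkene carbon C2. C2 bears a methyl group and is double-bonded to C7, which carries a hydrogen and a second methyl group. N6 has its own hydrogen and the terminal amino group. The product is `C[C@@H:7]([C:2](C)=[C:5]=[O:8])[NH:6]N`. Here N6, still with its hydrogen and its amino group, stands on C7, and C7 has become a stereocentre with four different neighbours. The rest of the skeleton has rearranged around it. As drawn, C2-C7 drops to a single bond, and C5-C2 rises to a double bond. C5 keeps its double bond to O8, so C2, C5 and O8 now make up a ketene unit.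

The nitrogen therefore walks from one end of the three-carbon chain C5, C2, C7 to the other. At the saddle point the reacting atoms form a ring of four atoms: N6, C5, C2 and C7.

For a chemist who reads such a result, two things are open. How high is the climb for moving a nitrogen across in a four-membered arrangement? And how much does that number depend on the method chosen for the energy? The saddle point and the minima on both sides of it were optimised at one level only, and every other level was applied as a single point to those structures.

A word on conventions comes before any energy: the level is B3LYP-D3(BJ)/def2-SVP in the gas phase and the energies are given in electronic energy, unless something else is named; a barrier is counted from the minimum at the reactant end of the path.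

At the level that supplied the structures, the calculation gives a barrier of 59.2 kcal/mol in electronic energy above the minimum at the reactant end of the path at B3LYP-D3(BJ)/def2-SVP in the gas phase. With the same functional, taken without its correction term, the calculation gives a barrier of 59.1 kcal/mol in electronic energy above the minimum at the reactant end of the path at B3LYP/def2-SVP//B3LYP-D3(BJ)/def2-SVP in the gas phase. The second functional comes with another basis set, and there the result is a barrier of 62.1 kcal/mol in electronic energy above the minimum at the reactant end of the path at M06-2X/def2-TZVP//B3LYP-D3(BJ)/def2-SVP in the gas phase. The third functional yields a barrier of 60.4 kcal/mol in electronic energy above the minimum at the reactant end of the path at ωB97M-V/def2-TZVP//B3LYP-D3(BJ)/def2-SVP in the gas phase.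

What does the product cost relative to the hydrazide? At the level of the structures the calculation gives a reaction energy of 23.3 kcal/mol in electronic energy between the minima at the two ends of the path at B3LYP-D3(BJ)/def2-SVP in the gas phase. The plain functional gives a reaction energy of 23.1 kcal/mol in electronic energy between the minima at the two ends of the path at B3LYP/def2-SVP//B3LYP-D3(BJ)/def2-SVP in the gas phase. Next the calculation finds a reaction energy of 20.0 kcal/mol in electronic energy between the minima at the two ends of the path at M06-2X/def2-TZVP//B3LYP-D3(BJ)/def2-SVP in the gas phase. The remaining level gives a reaction energy of 20.1 kcal/mol in electronic energy between the minima at the two ends of the path at ωB97M-V/def2-TZVP//B3LYP-D3(BJ)/def2-SVP in the gas phase.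

Now the barriers set against the level of the structures, in the same order. According to the calculation, going from B3LYP-D3(BJ)/def2-SVP to B3LYP/def2-SVP//B3LYP-D3(BJ)/def2-SVP, in electronic energy in the gas phase, moves the barrier, counted from the minimum at the reactant end of the path, by 0.1 kcal/mol, which counts as about the same. For the second functional the calculation finds that going from B3LYP-D3(BJ)/def2-SVP to M06-2X/def2-TZVP//B3LYP-D3(BJ)/def2-SVP, in electronic energy in the gas phase, raises the barrier, counted from the minimum at the reactant end of the path, by 2.9 kcal/mol. For the third it finds that going from B3LYP-D3(BJ)/def2-SVP to ωB97M-V/def2-TZVP//B3LYP-D3(BJ)/def2-SVP, in electronic energy in the gas phase, raises the barrier, counted from the minimum at the reactant end of the path, by 1.2 kcal/mol.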